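The forecaster had before it the two drawn molecules, the list of bonds that change, and the statement of what was to be estimated; it had no geometry, no energy and no bond order from any calculation. The case is `O[CH2:1][OH:7].[H]/[N:4]=[N:6]/C>>O[CH:1]=[O:7].C[NH:6][NH2:4]`. To fix the names, partner A is `O[CH2:1][OH:7]`, which bears C1, H7, O7 and H1, and partner B is `[H]/[N:4]=[N:6]/C`, which bears N4 and N6. The drawn structures tell the following. C1 carries two hydroxyl groups and two hydrogens, and one of these hydrogens is H1. O7 belongs to one of the hydroxyl groups and bears H7. In the other molecule N4 bears a hydrogen and N6 bears the methyl group. C1-H1 breaks and O7-H7 breaks, while H1-N6 forms and H7-N4 forms. C1-O7 rises to a double bond, and N6-N4 drops to a single bond. The reacting atoms C1, H1, N6, N4, H7 and O7 make up a ring of six atoms at the transition state.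

From this alone the forecaster reasoned toward a barrier. It pictured H1 as leaving C1 in a hydride-like manner toward N6, while it pictured H7 as moving like a proton from O7 to N4. The forecaster argued that the second hydroxyl group on C1 would support the positive character developing at that carbon. This complementary polarity was expected to keep the cyclic transfer from being very costly. The forecaster held that the cleavage of a carbon-hydrogen bond would nevertheless demand a good deal of energy, and its estimate of the barrier should be understood as a balance of these two thoughts.

On geometry, the forecaster reasoned that the migrating hydrogens in a transfer of this kind would lie roughly midway between the atoms they leave and the atoms they join. It expected an exothermic step, which it thought would pull the saddle point slightly toward the reactant side. C1-H1 was therefore expected to be stretched while H1-N6 was expected to be still long. The forecaster judged that making and breaking would be comparably advanced, and it concluded that the transition state would be central.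

The calculation can now be set beside this, geometry before energy. At the saddle point it gives H1-N6 at 1.45 Å and H7-N4 at 1.24 Å and C1-H1 at 1.26 Å and O7-H7 at 1.24 Å at the transition state. For reference, the path starts with C1-H1 at 1.11 Å at the reactant end of the path and ends with H1-N6 at 1.02 Å at the product end of the path. A convention is needed for what comes next: bond orders are Wiberg bond orders in the IAO basis and charges are IAO charges, at B3LYP-D3(BJ)/def2-SVP. On that footing the calculation finds that H1-N6 stands at 37% of its change in bond order at the transition state and that C1-H1 stands at 38% of its change in bond order. For the proton-like hydrogen, H7-N4 and O7-H7 are about equally far along at the transition state. Over the whole ring, the four forming and breaking bonds have made 43% of their change in bond order on average at the transition state, and the calculation gives a synchronicity of 0.91 at the transition state. As to the course of the path, the path runs in one stage.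

The energies require their own convention: unless something else is named, an energy here is an electronic energy at ωB97M-V/def2-TZVP on geometries from B3LYP-D3(BJ)/def2-SVP in the gas phase, and a barrier is counted from the separated molecules. The calculation gives a barrier of 30.6 kcal/mol in electronic energy above the separated molecules at ωB97M-V/def2-TZVP//B3LYP-D3(BJ)/def2-SVP in the gas phase. For the step as a whole it gives a reaction energy of -18.3 kcal/mol in electronic energy between the separate, relaxed molecules of the two sides at ωB97M-V/def2-TZVP//B3LYP-D3(BJ)/def2-SVP in the gas phase.

What remains is the account item by item. On the energy of activation, the blind forecast of 28.0 kcal/mol for the barrier in electronic energy above the separated molecules at ωB97M-V/def2-TZVP//B3LYP-D3(BJ)/def2-SVP in the gas phase came out 2.6 kcal/mol too low. On the new bond to the methyl-bearing nitrogen, the blind forecast of 1.40 Å for H1-N6 at the transition state came out 0.05 Å too short, which counts as a hit. On the bond from carbon that is given up, the forecast of 1.30 Å for C1-H1 came out 0.04 Å too long, which counts as a hit. On the place of the saddle point along the path, the blind forecast that the transition state would be central holds: the saddle point is central.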